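What does the step `CC[C@:1]1(c2ccccc2F)[CH2:9][C:3](=O)[O:6]1>>CC[C:1](c1ccccc1F)=[O:6].O=[C:3]=[CH2:9]` do at its labelled atoms, and how does this step stand within its class? C1 carries an ethyl group and a phenyl ring with fluorine on the ring carbon next to the point of attachment, besides its ring partners O6 and C9. C9 is a methylene carbon with two hydrogens, C3 carries a carbonyl oxygen outside the ring, and O6 is bonded to C1 and C3 and to nothing else. As drawn, from left to right, this step is a [2+2] cycloreversion of a beta-lactone to a ketene and a carbonyl compound. The left side is one molecule, the beta-lactone `CC[C@:1]1(c2ccccc2F)[CH2:9][C:3](=O)[O:6]1`, whose four-membered ring runs C1, C9, C3, O6, with C1 drawn as a stereocentre. The right side is two molecules: the ketone `CC[C:1](=[O:6])c1ccccc1F`, with O6 as the carbonyl oxygen on C1, and the ketene `[CH2:9]=[C:3]=O`, with C9 as its methylene end and C3 as its central carbon. Two ring bonds break, C9-C1 and O6-C3. C9-C3 rises to a double bond, and C1-O6 rises to a double bond. C1 ends with three partners, the ethyl carbon, the ring carbon of the aryl group and O6, and the stereocentre of the left side is gone. Each reaction energy is taken between the separate, relaxed molecules of the two sides; one set of geometries, optimised at B3LYP-D3(BJ)/def2-SVP, serves both levels; the comparison is of electronic energies in the gas phase. At M06-2X/def2-TZVP this step's reaction energy is 27.3 kcal/mol; at ωB97M-V/def2-TZVP it is 29.3 kcal/mol; that is a shift of +2.0 kcal/mol. Over 167 counted steps of this class, the median shift is +1.6 kcal/mol and eight of ten fall between +1.0 kcal/mol and +2.1 kcal/mol; among those counted, this step lies inside that span. As to a further step of the class, its reaction energy at M06-2X/def2-TZVP plus 1.6 kcal/mol stands for the one at ωB97M-V/def2-TZVP, usually to within 0.6 kcal/mol (how far the span above reaches from its median); such a margin covers the move from one level to the other and says nothing of the error left at the second. Worked on this step, 27.3 kcal/mol plus 1.6 kcal/mol makes 28.9 kcal/mol; at ωB97M-V/def2-TZVP the calculation gives 29.3 kcal/mol, a gap of 0.4 kcal/mol, inside the margin.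

How often such an estimate holds was counted on some computed cases of the class; for further cases it may hold less often.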